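Start with what sits on the reacting atoms. In `C[N:8]=[N+:1]=[N-:2]` a methyl group hangs on N8, N1 stands in the middle of the chain, and N2 at the far end carries no group. In `c1cc([C:9]#[CH:5])co1` the furan ring sits on C9, and C5 at the end of the triple bond bears one hydrogen. Now you can write the step as drawn: `C[N:8]=[N+:1]=[N-:2].c1cc([C:9]#[CH:5])co1>>C[n:8]1[n:1][n:2][c:9](-c2ccoc2)[cH:5]1`. As drawn, from left to right, this step is a 1,3-dipolar cycloaddition of an azide to an alkyne.

What has to change? Two new bonds form, N8-C5 and N2-C9. The product `C[n:8]1[cH:5][c:9](-c2ccoc2)[n:2][n:1]1` carries a five-membered ring of N8, N1, N2, C9 and C5, with the methyl group on N8 and the furan ring on C9.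

How high should the barrier be? The forecaster reasoned that the azide and the alkyne must both bend before the new bonds can form. It thought the furan ring should improve both frontier interactions slightly. It judged the azide unactivated, and it expected the cost of that bending to set the barrier.

And how much energy should the step release? The forecaster reasoned that one pi bond of the alkyne and one of the azide are traded for two new carbon-nitrogen bonds. It thought the product should gain further from conjugation with the furan ring.

Now turn to the calculation. The setting, unless another is named: electronic energy, ωB97M-V/def2-TZVP//B3LYP-D3(BJ)/def2-SVP, the gas phase, with a barrier measured from the separated molecules. This saddle point has a barrier that comes to 19.4 kcal/mol in electronic energy above the separated molecules at ωB97M-V/def2-TZVP//B3LYP-D3(BJ)/def2-SVP in the gas phase. The blind forecast of 25.0 kcal/mol for the barrier in electronic energy above the separated molecules at ωB97M-V/def2-TZVP//B3LYP-D3(BJ)/def2-SVP in the gas phase turned out 5.6 kcal/mol too high.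

What happens if you keep the geometries and change the level? On the geometries optimised at B3LYP-D3(BJ)/def2-SVP, the saddle point's and those of the minima on both sides, the barrier in electronic energy above the separated molecules in the gas phase comes to 13.9 kcal/mol at B3LYP-D3(BJ)/def2-SVP, 17.7 kcal/mol at B3LYP-D3(BJ)/def2-TZVP, 13.7 kcal/mol at PBE0-D3(BJ)/def2-SVP, 17.9 kcal/mol at ωB97X-D/def2-SVP and 19.4 kcal/mol at ωB97M-V/def2-TZVP. Take the geometry's own level as your reference for each comparison. Set against B3LYP-D3(BJ)/def2-SVP, B3LYP-D3(BJ)/def2-TZVP//B3LYP-D3(BJ)/def2-SVP raises the barrier, counted from the separated molecules, by 3.8 kcal/mol; both barriers are in electronic energy in the gas phase. Next, set against B3LYP-D3(BJ)/def2-SVP, ωB97X-D/def2-SVP//B3LYP-D3(BJ)/def2-SVP raises the barrier, counted from the separated molecules, by 4.0 kcal/mol; both barriers are in electronic energy in the gas phase. Then, set against B3LYP-D3(BJ)/def2-SVP, PBE0-D3(BJ)/def2-SVP//B3LYP-D3(BJ)/def2-SVP moves the barrier, counted from the separated molecules, by 0.2 kcal/mol: the two values count as about the same; both barriers are in electronic energy in the gas phase.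

Where does the step lead? The path ends with a reaction energy that comes to -71.8 kcal/mol in electronic energy between the minima at the two ends of the path at ωB97M-V/def2-TZVP//B3LYP-D3(BJ)/def2-SVP in the gas phase. The calculation also has a reaction energy that comes to -69.9 kcal/mol in electronic energy between the minima at the two ends of the path at B3LYP-D3(BJ)/def2-SVP in the gas phase. You can also quote a reaction energy that comes to -75.6 kcal/mol in electronic energy between the separate, relaxed molecules of the two sides at ωB97M-V/def2-TZVP//B3LYP-D3(BJ)/def2-SVP in the gas phase. The blind forecast of -66.0 kcal/mol for the reaction energy in electronic energy between the separate, relaxed molecules of the two sides at ωB97M-V/def2-TZVP//B3LYP-D3(BJ)/def2-SVP in the gas phase turned out 9.6 kcal/mol too high.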